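I start from the drawing: `N#C[C:3]1=[CH:4][CH:8]=[CH:6]CC1.COC(=O)[C:1]#[C:9]C(F)(F)F>>COC(=O)[C:1]1=[C:9](C(F)(F)F)[C@:3]2(C#N)CC[C@H:6]1[CH:8]=[CH:4]2`. On the left I see a ring of six atoms with two double bonds, C3 to C4 and C8 to C6. The cyano group sits on C3. C6 carries one hydrogen. A methylene carbon stands next to each of these two atoms. In the other molecule, C1 and C9 share a triple bond. The ester group sits on C1, and the trifluoromethyl group sits on C9. Two bonds form: C3-C9 and C6-C1. C3-C4 drops to a single bond. C8-C6 drops to a single bond. C4-C8 rises to a double bond. C1-C9 drops from a triple to a double bond. The reacting atoms form a ring of six atoms at the transition state.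

The step drawn here, read from left to right, is a Diels-Alder reaction with an alkyne as the dienophile. Turning an acyl group about its bond to the alkyne carbon can give more than one saddle point, and only one of them is given here, so its barrier is not shown to be the lowest; in a check of twelve reactions of ester and ketone alkynes (b3lyp-d3bj with def2-svp, three starts each, one group turned) two or three were found, the next about as high as the lowest on ten.

Now my questions. How high is this saddle point? How far does that figure move when I change the kind of energy? How far when I change the level on the same structures?

I fix my reference now: unless something else is named, an energy here is an electronic energy at ωB97M-V/def2-TZVP on geometries from B3LYP-D3(BJ)/def2-SVP in the gas phase and a barrier is counted from the separated molecules. For this saddle point the calculation finds a 16.7 kcal/mol barrier above the separated molecules, in electronic energy at ωB97M-V/def2-TZVP//B3LYP-D3(BJ)/def2-SVP in the gas phase.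

I walk through the kinds of energy one at a time. The next entry is a 17.6 kcal/mol barrier above the separated molecules, in electronic energy with zero-point energy at ωB97M-V/def2-TZVP//B3LYP-D3(BJ)/def2-SVP in the gas phase. After it comes a 17.3 kcal/mol barrier above the separated molecules, in enthalpy at ωB97M-V/def2-TZVP//B3LYP-D3(BJ)/def2-SVP in the gas phase. Then I reach a 32.6 kcal/mol barrier above the separated molecules, in free energy (harmonic, 1 atm) at ωB97M-V/def2-TZVP//B3LYP-D3(BJ)/def2-SVP in the gas phase. On the level of the geometries, the barrier, counted from the separated molecules, rises by 15.9 kcal/mol when free energy (harmonic, 1 atm) takes the place of electronic energy at B3LYP-D3(BJ)/def2-SVP in the gas phase.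

Now the soft vibrations. In the treatment after Grimme, each vibration's entropy lies between that of a harmonic oscillator and that of a free rotor, the softer vibration lying closer to the rotor, while zero-point energy and enthalpy stay harmonic. This treatment brings a 32.7 kcal/mol barrier above the separated molecules, in free energy (low modes after Grimme, 1 atm) at ωB97M-V/def2-TZVP//B3LYP-D3(BJ)/def2-SVP in the gas phase.

The standard state is my last switch. Here I note a 30.7 kcal/mol barrier above the separated molecules, in free energy (harmonic, 1 M) at ωB97M-V/def2-TZVP//B3LYP-D3(BJ)/def2-SVP in the gas phase. Its partner entry is a 30.8 kcal/mol barrier above the separated molecules, in free energy (low modes after Grimme, 1 M) at ωB97M-V/def2-TZVP//B3LYP-D3(BJ)/def2-SVP in the gas phase.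

Next I hold the structures still and change the level. One set of structures, the saddle point and the minima on both sides as optimised at B3LYP-D3(BJ)/def2-SVP, gives a barrier in electronic energy above the separated molecules in the gas phase of 10.7 kcal/mol at B3LYP-D3(BJ)/def2-SVP, 22.0 kcal/mol at B3LYP/6-31G(d), 14.5 kcal/mol at M06-2X/6-311+G(d,p), 17.1 kcal/mol at M06-2X/def2-TZVP and 16.7 kcal/mol at ωB97M-V/def2-TZVP. Each shift gets its own line, measured against the level of the geometries. For the smallest basis of the series, going from B3LYP-D3(BJ)/def2-SVP to B3LYP/6-31G(d)//B3LYP-D3(BJ)/def2-SVP, in electronic energy in the gas phase, raises the barrier, counted from the separated molecules, by 11.3 kcal/mol (this shift includes the effect of dropping the dispersion correction). I turn to the next one, and going from B3LYP-D3(BJ)/def2-SVP to M06-2X/6-311+G(d,p)//B3LYP-D3(BJ)/def2-SVP, in electronic energy in the gas phase, raises the barrier, counted from the separated molecules, by 3.8 kcal/mol. With the last of these comparisons, going from B3LYP-D3(BJ)/def2-SVP to M06-2X/def2-TZVP//B3LYP-D3(BJ)/def2-SVP, in electronic energy in the gas phase, raises the barrier, counted from the separated molecules, by 6.4 kcal/mol.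

Where does the step lead? The step has a reaction energy of -44.6 kcal/mol between the minima at the two ends of the path, in electronic energy at B3LYP-D3(BJ)/def2-SVP in the gas phase. It also has a reaction energy of -49.4 kcal/mol between the minima at the two ends of the path, in electronic energy at ωB97M-V/def2-TZVP//B3LYP-D3(BJ)/def2-SVP in the gas phase.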